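At the reactant end of the path stand two molecules, and the reaction as drawn is `COC(OC)/[CH:2]=[S+:1]/[O-:6].FC(F)(F)[C:4]#[CH:9]>>COC(OC)[C@H:2]1[S:1][O:6][C:4](C(F)(F)F)=[CH:9]1`. The step drawn here, read from left to right, is a 1,3-dipolar cycloaddition of a sulfine (a thiocarbonyl oxide) to an alkyne.

In the sulfine `COC(OC)/[CH:2]=[S+:1]/[O-:6]`, C2 carries one hydrogen and a dimethoxymethyl group and is doubly bonded to S1. S1 bears a formal positive charge and is joined to O6, which bears a formal negative charge. The three atoms C2, S1 and O6 form a chain with sulfur in the middle, and its two outer atoms are the ones that take up new partners. In the alkyne `FC(F)(F)[C:4]#[CH:9]`, a triple bond joins C4 and C9. C4 carries the trifluoromethyl group, and C9 is the terminal carbon with its hydrogen.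

The product `COC(OC)[C@H:2]1[S:1][O:6][C:4](C(F)(F)F)=[CH:9]1` holds a ring of five atoms. Three of them, C2, S1 and O6, come from the sulfine, and two, C4 and C9, come from the alkyne. Two bonds form: C2-C9 joins the sulfine carbon to the hydrogen-bearing end of the alkyne, and O6-C4 joins the oxygen to the carbon with the trifluoromethyl group. C2-S1 drops to a single bond. C4 and C9 remain bonded to each other, by a double bond in the ring as drawn. In the product as drawn, S1 and O6 carry no formal charge. C2 now has four different neighbours: S1, C9, its hydrogen and the dimethoxymethyl carbon. The dimethoxymethyl and trifluoromethyl groups appear on both sides of the arrow with the same connections inside them.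

Three questions stand open. Where along the stretch of the path in which the bonds change does the transition state lie? How high is it? Do the two new bonds change together or one after the other?

Energies and bond changes along the path need a convention. Here barriers are counted from the complex of the two partners; unless something else is named they are given in electronic energy, in the gas phase, at B3LYP-D3(BJ)/def2-SVP. Further, by bond order is meant the Wiberg bond order in the IAO basis, by charge the IAO charge.

The path is now followed from the reactant end to its energy maximum. The transition state comes at 37% of the stretch of the path in which the bonds change. Judged by how far the bond changes have come, the transition state is early. The atoms to look at there are the two pairs that are closing the ring, C2 with C9 and O6 with C4. In the calculation, at 37% of the stretch of the path in which the bonds change the electronic energy at B3LYP-D3(BJ)/def2-SVP in the gas phase is 12.6 kcal/mol above the complex of the two partners, with C2-C9 at 2.18 Å (bond order 0.35), O6-C4 at 2.20 Å (0.26). The calculation gives the step a barrier of 12.6 kcal/mol in electronic energy above the complex of the two partners at B3LYP-D3(BJ)/def2-SVP in the gas phase. Beside it stands a barrier of 20.0 kcal/mol in electronic energy above the complex of the two partners at ωB97M-V/def2-TZVP//B3LYP-D3(BJ)/def2-SVP in the gas phase.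

Next comes the question of how the two new bonds share the path. Along the path the bonds change in one stage. C2-C9 reaches half of its change at 47% of the stretch of the path in which the bonds change, and O6-C4 reaches half of its change at 58% of that stretch.

Beyond the transition state, the same two pairs of atoms remain the place to look, now on the far side of the energy maximum. In the calculation, at 74% of the stretch of the path in which the bonds change the electronic energy at B3LYP-D3(BJ)/def2-SVP in the gas phase is 13.7 kcal/mol below the complex of the two partners, with C2-C9 at 1.74 Å (bond order 0.87), O6-C4 at 1.81 Å (0.75). The point at 74% of that stretch is not the path's end: its energy stands 51.5 kcal/mol above the minimum at the product end of the path. The calculation gives the step a reaction energy in electronic energy between the minima at the two ends of the path at B3LYP-D3(BJ)/def2-SVP in the gas phase that comes to -65.2 kcal/mol. The def2-SVP basis is too small for the bonds of oxidised sulfur. With the geometries unchanged, a better level, ωB97M-V/def2-TZVP, gives this step a reaction energy of -54.9 kcal/mol.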